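What has to be known before anything else is what stands on the page: `CC[C:7](C)=[N+:9]=[N-:5].C1COC(C[C:8]#[CH:2])O1>>CC[C@@:7]1(C)[N:9]=[N:5][CH:2]=[C:8]1CC1OCCO1`. On seeing these structures, the first thought would be that the diazo carbon C7 should be the end that attacks. As drawn, from left to right, this step is a 1,3-dipolar cycloaddition of a diazo compound to an alkyne. Partner A is `CC[C:7](C)=[N+:9]=[N-:5]`, which bears N5, C7 and N9, and partner B is `[CH:2]#[C:8]CC1OCCO1`, which bears C2 and C8.

C7 carries an ethyl and a methyl group, and N5 is the terminal nitrogen of the diazo unit. C2 is the alkyne carbon with the hydrogen. C8 is the internal alkyne carbon, joined through a methylene group to a ring with two oxygens. Two bonds form, C7-C8 and N5-C2, and they close a five-membered ring of C7, N9, N5, C2 and C8.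

The forecaster reasoned that the filled orbital of the dipole would be concentrated on its carbon end, and it concluded that C7-C8 should run ahead of N5-C2. It expected C7-C8 to be the shorter contact at the transition state and N5-C2 the longer one. The forecaster reasoned that the step should release a great deal of energy, and it inferred that the transition state should come early with both forming bonds still long. The forecaster judged that building a quaternary carbon at C7 would add slightly to the barrier. The forecaster inferred a value for the barrier and a distance for each forming bond.

Each of these claims needs its own number, and the shape of the path comes before any of them. How many stages does the path have? The path runs in one stage.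

How close are the reacting atoms at the saddle point? At the carbon end the optimised structure has C7-C8 at 2.31 Å at the transition state. The forecast of 2.25 Å for C7-C8 was 0.06 Å too short, which counts as a hit. At the nitrogen end the same structure has N5-C2 at 2.29 Å. The forecast of 2.50 Å for N5-C2 was 0.21 Å too long.

A distance means little without a yardstick, so what do these contacts become in the ring? The path ends with C7-C8 at 1.51 Å at the product end of the path and N5-C2 at 1.43 Å.

Lengths leave open how much bonding is actually present. Bond orders are Wiberg bond orders in the IAO basis and charges are IAO charges, at B3LYP-D3(BJ)/def2-SVP. The saddle point carries C7-C8 with a bond order of 0.27 at the transition state and N5-C2 with a bond order of 0.26. What of the bonds that give up order? The same point has C7-N9 with a bond order of 1.30, C8-C2 with a bond order of 2.57 and N9-N5 with a bond order of 2.26.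

How far along the way does that put the structure? C7-C8 has covered 27% of the way to its product bond order, and N5-C2 has covered 23% of the way to its product bond order. The two forming bonds have made 25% of their change in bond order on average. The balance between the two contacts comes as a synchronicity of 0.92 at the transition state. The blind forecast that the transition state would be early holds: the transition state is early.

Only now can energy be asked about. Unless the sentence names something else, read every energy as electronic energy at ωB97M-V/def2-TZVP on geometries from B3LYP-D3(BJ)/def2-SVP in the gas phase and every barrier as measured from the complex of the two partners. How far apart do the two ends of the path lie? The step carries a reaction energy of -55.3 kcal/mol in electronic energy between the minima at the two ends of the path at ωB97M-V/def2-TZVP//B3LYP-D3(BJ)/def2-SVP in the gas phase.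

What does reaching the saddle point cost, and what pays for it? Bending the diazo partner takes 15.0 kcal/mol of electronic energy to distort partner A into its transition-state shape at B3LYP-D3(BJ)/def2-SVP in the gas phase. Partner B asks for 11.6 kcal/mol of electronic energy to distort partner B into its transition-state shape at B3LYP-D3(BJ)/def2-SVP in the gas phase. Against these stands an electronic interaction energy of -18.3 kcal/mol between the two distorted partners at the transition state at B3LYP-D3(BJ)/def2-SVP in the gas phase. The 15.0 kcal/mol of electronic energy to distort partner A, the 11.6 kcal/mol of electronic energy to distort partner B and the electronic interaction energy of -18.3 kcal/mol between them add up to the barrier of 8.3 kcal/mol in electronic energy above the separated molecules at B3LYP-D3(BJ)/def2-SVP in the gas phase.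

One question remains open, the height of the climb from the complex, and the calculation answers it with a barrier that comes to 17.0 kcal/mol in electronic energy above the complex of the two partners at ωB97M-V/def2-TZVP//B3LYP-D3(BJ)/def2-SVP in the gas phase. The blind forecast of 17.0 kcal/mol for the barrier in electronic energy above the complex of the two partners at ωB97M-V/def2-TZVP//B3LYP-D3(BJ)/def2-SVP in the gas phase was exactly right, which counts as a hit.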